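The first molecule, `Br[C:7]#[N+:5][O-:1]`, is a chain of three reacting atoms: O1 carries the negative formal charge, N5 the positive one, and C7 bears a bromine. The second, `C=CCOC(=O)[CH:4]=[CH2:8]`, holds two carbon-carbon double bonds. The one that reacts, C4-C8, stands directly beside the ester carbonyl: C4 is the carbon attached to the carbonyl group, C8 is the free methylene end. The other double bond belongs to the allyl group on the ester oxygen and appears unchanged in the product.

Which bonds must change to reach `C=CCOC(=O)[C@@H:4]1[C:7](Br)=[N:5][O:1][CH2:8]1`? C7-C4 forms and O1-C8 forms, two new bonds in the same step. C4-C8 drops to a single bond, and C7-N5 drops from a triple to a double bond. The product as drawn holds a ring of five atoms, with the bromine still on C7 and the ester group on C4, next to each other.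

What does the saddle point look like? In the optimised structure the reacting atoms form a ring of five atoms, and the ester carbonyl is s-cis to the reacting C4-C8 double bond. The saddle point and the minima on both sides were optimised at B3LYP-D3(BJ)/def2-SVP in the gas phase; every other level named below is a single point on those geometries.

How high is the barrier, and how does the number depend on the level at which it is evaluated? One convention comes in front of any energy: unless something else is named, an energy here is an electronic energy at B3LYP-D3(BJ)/def2-SVP in the gas phase, and a barrier is counted from the separated molecules.

What does going to another level do while the basis set name stays the same? According to the single points, set against B3LYP-D3(BJ)/def2-SVP, PBE0-D3(BJ)/def2-SVP//B3LYP-D3(BJ)/def2-SVP moves the barrier, counted from the separated molecules, by 0.6 kcal/mol, which counts as about the same, both in electronic energy in the gas phase.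

What happens with the basis set of that level exchanged? Here set against B3LYP-D3(BJ)/def2-SVP, PBE0-D3(BJ)/def2-TZVP//B3LYP-D3(BJ)/def2-SVP raises the barrier, counted from the separated molecules, by 2.3 kcal/mol, both in electronic energy in the gas phase.

And what of the remaining level, which differs from the geometry's own in both parts of its name? In the calculation, set against B3LYP-D3(BJ)/def2-SVP, M06-2X/6-31G(d)//B3LYP-D3(BJ)/def2-SVP raises the barrier, counted from the separated molecules, by 3.9 kcal/mol, both in electronic energy in the gas phase.

Now the barriers themselves, in the same order of levels. At the geometry's own level the saddle point has a barrier of 3.8 kcal/mol in electronic energy above the separated molecules at B3LYP-D3(BJ)/def2-SVP in the gas phase. The next single point gives a barrier of 4.4 kcal/mol in electronic energy above the separated molecules at PBE0-D3(BJ)/def2-SVP//B3LYP-D3(BJ)/def2-SVP in the gas phase. Then comes a barrier of 6.1 kcal/mol in electronic energy above the separated molecules at PBE0-D3(BJ)/def2-TZVP//B3LYP-D3(BJ)/def2-SVP in the gas phase. The list of barriers closes with a barrier of 7.7 kcal/mol in electronic energy above the separated molecules at M06-2X/6-31G(d)//B3LYP-D3(BJ)/def2-SVP in the gas phase.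

How much energy separates the two sides of the reaction? The geometry's own level yields a reaction energy of -47.7 kcal/mol in electronic energy between the separate, relaxed molecules of the two sides at B3LYP-D3(BJ)/def2-SVP in the gas phase. Computed next is a reaction energy of -54.0 kcal/mol in electronic energy between the separate, relaxed molecules of the two sides at PBE0-D3(BJ)/def2-SVP//B3LYP-D3(BJ)/def2-SVP in the gas phase. The third entry is a reaction energy of -52.4 kcal/mol in electronic energy between the separate, relaxed molecules of the two sides at PBE0-D3(BJ)/def2-TZVP//B3LYP-D3(BJ)/def2-SVP in the gas phase. The remaining single points lead to a reaction energy of -58.9 kcal/mol in electronic energy between the separate, relaxed molecules of the two sides at M06-2X/6-31G(d)//B3LYP-D3(BJ)/def2-SVP in the gas phase.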